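`O[C@@H]1[C@H]2C=[CH:11][C@@H:6]1[O:4]2>>O[C@@H]1[C@@H](C=[CH2:11])[O+:4]=[C-:6]1` is the first reaction and `C[c:2]1o[n:9](C)[c:13](=[O:3])[c:8]1C>>C[C@@:2]1([C:8](C)=[C:13]=[O:3])O[N:9]1C` is the second reaction. Which has the higher barrier, the hydrogen shift that opens a bicyclic ether or the nitrogen shift that contracts a five-membered heterocycle, and how does the gap between the two change from electronic energy to free energy?

The first reaction starts from a bicyclic ether with five carbon atoms and two oxygen atoms. Its carbon skeleton is a five-membered ring that holds one carbon-carbon double bond and one carbon with a hydroxyl group. The two ring carbons next to the hydroxyl-bearing carbon are bridgeheads, and an ether oxygen joins them. A four-membered ring of three carbons and one oxygen is therefore present too. C6 is one of the bridgeheads. It is bonded to H6, to the ether oxygen O4, to the alkene carbon C11 and to the hydroxyl-bearing carbon. C6-H6 breaks, C6-C11 breaks, and C11-H6 forms. C6-O4 rises to a double bond. H6 moves from C6 to its neighbour C11, and the link between the two carbons is cut. The five-membered carbon ring is opened, and the four-membered ring remains. In the product C11 is the end carbon of a vinyl group, which is attached to the other former bridgehead. C6 keeps two neighbours, O4 and the hydroxyl-bearing carbon, and has no hydrogen. It is drawn with a negative formal charge, and O4 with a positive one. New at the end are the vinyl group and the pair of formal charges. The hydroxyl group is untouched. At the saddle point C6, H6 and C11 make up a ring of three, with O4 outside it.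

The second reaction starts from a five-membered heterocycle whose ring holds three carbons, one nitrogen and one oxygen, the two heteroatoms being neighbours. Three methyl groups are attached to it, and one ring carbon is a carbonyl carbon. Round the ring come C2, the ring oxygen, N9, C13 and C8. C2, N9 and C8 bear one methyl group each, and C13 bears the carbonyl oxygen O3. N9-C13 breaks and N9-C2 forms. N9 keeps its methyl group and its bond to the ring oxygen, and it changes its carbon partner from C13 to C2. C2-C8 drops to a single bond, and C13-C8 rises to a double bond. The product holds a three-membered ring of one carbon, one oxygen and one nitrogen. C2 is the carbon of the small ring and has four single bonds: to its methyl group, to the ring oxygen, to N9 and to C8. C8, C13 and O3 make up a chain of two cumulated double bonds, a ketene group, and C8 still bears its methyl group. New at the end are the three-membered ring and the ketene group, and the five-membered ring is gone.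

The drawings show several common traits. Each reaction turns one neutral ring compound into one isomer. Each opens a five-membered ring and leaves a small ring that carries an unsaturated side chain. They also part in several ways. The migrating atom is a hydrogen in one case and a methyl-bearing nitrogen in the other. The hydrogen moves between two carbons that are bonded to each other, whereas the nitrogen moves between two carbons that share a common neighbour. One product is drawn with formal charges, the other has none. One substrate bears a hydroxyl group, the other three methyl groups and a carbonyl group. Sorted by the atoms at the ends of the changing bonds, one or more of the bonds that form or break in the first reaction end at a hydrogen atom, in the second reaction none does; both start from one molecule and end as one.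

The level is ωB97M-V/def2-TZVP on geometries from B3LYP-D3(BJ)/def2-SVP in the gas phase throughout; each barrier is counted from the minimum at the reactant end of the path. Temperature 298.15 K; zero-point and thermal terms from a frequency calculation at B3LYP-D3(BJ)/def2-SVP. The barrier of the first reaction, kind by kind, in kcal/mol: 77.2 (electronic energy), 72.7 (with zero-point energy), 73.1 (enthalpy), 72.3 (free energy, harmonic, 1 atm), 72.3 (free energy, low modes after Grimme, 1 M). For the second reaction, in kcal/mol: 81.8 in electronic energy, 78.8 with zero-point energy, 78.9 as an enthalpy, 78.8 as a free energy (harmonic, 1 atm), 78.7 as a free energy (low modes after Grimme, 1 M). Moving the standard state from 1 atm to 1 M leaves both free-energy barriers as they are: in each reaction one species goes in and one saddle point comes out. Apart from the standard state, the last step moves the first reaction's barrier by 0.0 and the second's by -0.1 kcal/mol: the low modes' treatment after Grimme.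

Between the hydrogen shift of the bicyclic ether and the nitrogen shift of the trimethyl heterocycle the calculation finds that in electronic energy the second reaction's barrier is the higher by 4.6 kcal/mol, in free energy (low modes after Grimme, 1 M) by 6.4 kcal/mol: the gap has grown by 1.8 kcal/mol. Hydrogen H6 goes from carbon C6 to carbon C11, and the first reaction's zero-point step, -4.5 kcal/mol, lies between the first and the last tenth of the 830 reactions from one molecule, where a hydrogen goes from carbon to carbon: median -3.7, first and last tenth -5.2 and -2.7 kcal/mol. At the saddle point N9, C2, C8 and C13 make up a ring of four, and the second reaction's zero-point step, -3.0 kcal/mol, lies between the first and the last tenth of the 2,894 reactions from one molecule with no hydrogen among the atoms whose bonds form or break, whose changing bonds close a ring of four: median -1.9, first and last tenth -3.3 and -0.8 kcal/mol. Computed for the hydrogen shift and for the nitrogen shift in turn, zero-point energy shifts the first reaction's barrier by -4.5 and the second reaction's by -3.0 kcal/mol; 1.5 kcal/mol lies between the two steps, and the lower one is the first reaction's. Counted off the drawings, the bicyclic ether has six bonds to hydrogen and the trimethyl heterocycle nine; above 2,500 cm-1 the first reaction has six modes in the reactant and five at the saddle point, the second nine and nine; in both the first count equals the number of bonds to hydrogen atoms. With C6-H6 the bond to hydrogen that breaks, of the two zero-point steps the modes above 2,500 cm-1 give -4.6 in the first reaction and -0.1 kcal/mol in the second, 4.5 kcal/mol apart, the lower in the first reaction; all other modes together give +0.1 in the first and -2.9 kcal/mol in the second. For the hydrogen shift set beside the ring contraction, the zero-point step is the lower where a hydrogen is among the atoms whose bonds form or break, as in 79 of 100 pairs of this kind. In the first reaction the bond to hydrogen that is being broken has lost its stiff stretch at the saddle point: that motion has become the way over the barrier; half a quantum of a stretch near 3,000 cm-1, some 4 kcal/mol, is no longer there to be paid.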